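`COC(=O)[CH2:9][C:5]1([N+:8](C)(C)[O-:2])CCC1`

The bonds at stake, H9-O2, H9-C9 and C5-N8, stand in the labelled step `COC(=O)[CH2:9][C:5]1([N+:8](C)(C)[O-:2])CCC1>>COC(=O)[CH:9]=[C:5]1CCC1.C[N:8](C)[OH:2]`. As drawn, from left to right, this step is a Cope elimination. On the left is a single molecule, `COC(=O)[CH2:9][C:5]1([N+:8](C)(C)[O-:2])CCC1`, an amine oxide built on a four-membered carbocycle. One ring carbon, C5, holds the nitrogen N8, which carries a formal positive charge, while the oxygen O2 on that nitrogen carries a formal negative charge. C5 is also bonded to C9, a methylene carbon that bears the methyl ester group and the hydrogen H9. The two atoms that exchange H9, C9 and O2, are the ends of the chain C9, C5, N8, O2. On the right are two molecules. One of them, `COC(=O)[CH:9]=[C:5]1CCC1`, is an unsaturated methyl ester whose alkene carbons are C9 and C5. The other, `C[N:8](C)[OH:2]`, is dimethylhydroxylamine, in which O2 holds the former H9 and neither N8 nor O2 carries a formal charge. One bond is new on the product side: H9-O2 forms. Two bonds of the reactant are gone: H9-C9 breaks, which takes the hydrogen from C9, and C5-N8 breaks, which parts the nitrogen from the ring. C9-C5 rises to a double bond. Each reaction energy is the difference between the separate, relaxed molecules of the two sides: what the product side has, less what the reactant side has; throughout this class one molecule becomes two; a single level serves throughout, B3LYP-D3(BJ)/def2-SVP in the gas phase, for geometries and harmonic frequencies too. The electronic reaction energy of this step, 4.3 kcal/mol, becomes 0.0 kcal/mol with zero-point energy: the correction amounts to -4.3 kcal/mol. Splitting one molecule into two turns some vibrations into free motion; each vibration holds zero-point energy even at absolute zero, and the product side carries less of that energy. Taking every class together, over 8,144 computed steps in which one molecule becomes two, none larger than 24 non-hydrogen atoms, around a median of -3.8 kcal/mol, four in five of the corrections lie from -5.0 kcal/mol to -2.4 kcal/mol; for a step whose class is not counted, that gives: electronic reaction energy less 3.8 kcal/mol, margin 1.4 kcal/mol. Within the class, over 66 counted steps, the correction has its median at -4.0 kcal/mol; -4.3 kcal/mol to -3.6 kcal/mol holds four of five; the step told here stands at the lower end of that range. To estimate the reaction energy with zero-point energy of a further step of this class, take 4.0 kcal/mol off its electronic reaction energy and allow 0.4 kcal/mol (how far that range reaches from its median); it is the correction's spread that the margin measures: how accurate the reaction energy is at this level is another matter. Here the rule by the count of molecules yields 0.5 kcal/mol and the calculation 0.0 kcal/mol: a gap of 0.5 kcal/mol, inside that rule's margin of 1.4 kcal/mol. The class's rule yields 4.3 kcal/mol less 4.0 kcal/mol, that is 0.3 kcal/mol, and leaves 0.3 kcal/mol to the computed 0.0 kcal/mol: inside the class's margin of 0.4 kcal/mol; here the class's rule comes nearer.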